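`C/[N:7]=[N+:2](\C)[N-:6]c1ccc(F)cc1.[CH:4]#[CH:5]>>C[N:7]1[N:2](C)[N:6](c2ccc(F)cc2)[CH:5]=[CH:4]1`

`C/[N:7]=[N+:2](\C)[N-:6]C(=O)C(F)(F)F.[CH:4]#[CH:5]>>C[N:7]1[N:2](C)[N:6](C(=O)C(F)(F)F)[CH:5]=[CH:4]1`

Each of the two reactions drawn here, read from left to right, is a 1,3-dipolar cycloaddition of an azimine to an alkyne.

The single change sits on N6: the 4-fluorophenyl member carries a 4-fluorophenyl group on that nitrogen, and the trifluoroacetyl member carries a trifluoroacetyl group there. In each member one partner is the azimine, an open chain of three nitrogens, N7, N2 and N6. N7 bears a methyl group and is drawn with a double bond to N2. N2 bears a second methyl group and a formal positive charge. N6 holds the formal negative charge and the varied group. The other partner in each member is acetylene, with a triple bond between C4 and C5 and one hydrogen on each carbon. The drawing is the same for both members at the reacting atoms. Two new bonds form, N7-C4 and N6-C5, and none breaks outright. N7-N2 drops to a single bond. C4-C5 drops to a double bond. The varied group stands directly on N6, a reacting atom. Each product is a neutral five-membered ring of N7, N2, N6, C5 and C4, with methyl groups on N7 and N2 and the varied group still on N6.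

A gap is called only where it is larger than 1.0 kcal/mol; the energies at both levels rest on the geometries optimised at B3LYP-D3(BJ)/def2-SVP; both members' barriers are counted from the separated molecules; all barriers here are electronic energies in the gas phase.

At B3LYP-D3(BJ)/def2-SVP the barrier is 13.2 kcal/mol for the 4-fluorophenyl member and 6.5 kcal/mol for the trifluoroacetyl member: the two lie 6.7 kcal/mol apart, and the trifluoroacetyl member has the lower barrier.

At ωB97M-V/def2-TZVP one finds a barrier of 16.6 kcal/mol for the 4-fluorophenyl member and of 12.3 kcal/mol for the trifluoroacetyl member: the trifluoroacetyl member has the lower barrier, by 4.3 kcal/mol.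

With the change of level the 4-fluorophenyl member's barrier moves by +3.4 kcal/mol and the trifluoroacetyl member's by +5.8 kcal/mol; with its sign, as the trifluoroacetyl member's barrier less the 4-fluorophenyl member's, the gap reads -6.7 kcal/mol and then -4.3 kcal/mol: a move of 2.4 kcal/mol.

Taking the counted pairs of the class together, 354 pairs of 297 reactions, 6.0 kcal/mol is the median size of a barrier's move and 0.5 kcal/mol that of a gap's; eight of ten gaps move by 1.6 kcal/mol or less; of the 213 pairs with a called gap at B3LYP-D3(BJ)/def2-SVP the order is the same at ωB97M-V/def2-TZVP for 187, the other way round for 1 and too close to call for 25; this pair is among those counted.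

As for a further pair of this class, the gap at ωB97M-V/def2-TZVP is estimated as the gap at B3LYP-D3(BJ)/def2-SVP, plus or minus 1.6 kcal/mol in eight cases of ten; a single barrier is another matter: its median move, 6.0 kcal/mol, is at least twice the gap's, 0.5 kcal/mol; what is counted is what the change of level does to a pair's gap, not the error of either level.

The gap of this pair moves by 2.4 kcal/mol, which lies beyond the 1.6 kcal/mol that covers eight cases of ten; the trifluoroacetyl member has the lower barrier at B3LYP-D3(BJ)/def2-SVP and at ωB97M-V/def2-TZVP alike: the order holds.

How often such an estimate holds was counted on some computed cases of the class; for further cases it may hold less often.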